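A dimethylboryl group and a pyridine-bearing ketone sit on either side of one methylene carbon in this drawing: `C[B:2](C)[CH2:8][C:1](c1ccncc1)=[O:6]>>C[B:2](C)[O:6][C:1](c1ccncc1)=[CH2:8]`. As drawn, from left to right, this step is a 1,3-shift of boron from carbon to oxygen in an alpha-boryl ketone.

Take the left-hand molecule group by group. C8 is the methylene carbon, with its two hydrogens, and it is bonded to B2 on one side and to the carbonyl carbon C1 on the other. B2 bears two methyl groups and C8, three bonds as drawn, and no fourth group. C1 bears the ring, C8 and a double bond to O6. O6 is bonded to C1 alone, and it is the ketone oxygen. The ring is a pyridine, six atoms with one nitrogen among them, and that nitrogen stands opposite the ring carbon that carries the side chain. Neither side of the drawing shows a formal charge.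

The atoms B2, C8, C1 and O6 make a chain in the reactant, with boron at one end and oxygen at the other. All four bond changes lie along this chain or join its two ends. B2-C8 breaks. B2-O6 forms, and this new bond joins the two ends of the chain. C8-C1 rises to a double bond, and C1-O6 drops to a single bond. The two methyl groups stay on boron, the pyridine ring stays on C1, and C8 keeps both hydrogens.

New in the product, `[CH2:8]=[C:1]([O:6][B:2](C)C)c1ccncc1`, is a boron-oxygen link on a carbon-carbon double bond: O6 now bears B2 and C1, and C8 is a methylene end.

Both barriers count from the reactant at its lowest located minimum, at B3LYP-D3(BJ)/def2-SVP in the gas phase, with geometries and harmonic frequencies of that level; in this class one molecule passes through the saddle point. Added here is the change in zero-point energy, the energy that a molecule's vibrations keep even at absolute zero. In electronic energy 10.1 kcal/mol, with zero-point energy 10.1 kcal/mol: this reaction's correction comes to 0.0 kcal/mol. In the 59 reactions counted for this class the median correction is -0.8 kcal/mol, four in five from -2.0 kcal/mol to -0.1 kcal/mol. For a further reaction of the class: its electronic barrier less 0.8 kcal/mol, margin 1.2 kcal/mol: enough in at least four of five counted reactions. 10.1 kcal/mol less 0.8 kcal/mol leaves 9.3 kcal/mol; computed: 10.1 kcal/mol; the gap, 0.8 kcal/mol, lies inside the margin.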